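The case under discussion is drawn as `C[C@:9]1(c2ccc(F)cc2)[CH:2]=[CH:7][O:5]1>>C/[C:9](c1ccc(F)cc1)=[CH:2]/[CH:7]=[O:5]`. On the left, C9 is a saturated ring carbon with four different neighbours: a methyl group, a para-fluorophenyl group, O5 and C2. It is the one ring carbon that bears substituents other than hydrogen, and as drawn it is a stereocentre. Its neighbour C2 carries one hydrogen and is doubly bonded to C7, which also carries one hydrogen and is singly bonded to O5. The oxygen has no substituent of its own, and its second bond goes back to C9, which completes the ring. The reactant is thus a four-membered ring of one oxygen and three carbons, with one carbon-carbon double bond inside it.

On the right, the same atoms form an open chain that runs from C9 through C2 and C7 to O5, and that chain ends in an aldehyde group. One bond of the skeleton is lost, O5-C9, and the ring atoms stay linked to each other. C2-C9 rises to a double bond, O5-C7 rises to a double bond, and C7-C2 drops to a single bond. The two double bonds of the product are therefore separated by one single bond, and the aryl ring stands directly on one end of this chain. The stereocentre at C9 is gone, and the product as drawn has a defined double bond instead, with the para-fluorophenyl group on the same side of C2-C9 as C7. The methyl group, the aryl ring and its fluorine keep their places on the skeleton, no hydrogen moves, and nothing is added or lost: reactant and product are isomers.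

What barrier separates the closed ring from the open chain? No structure was relaxed in a solvent: each number there rests on single points at the gas-phase geometries and is set against the gas phase; energies are electronic, at B3LYP-D3(BJ)/def2-SVP, the barrier counted from the minimum at the reactant end of the path; 0.5 kcal/mol or less counts as about the same. For this ring opening, the calculation finds a barrier of 21.0 kcal/mol in the gas phase. In acetonitrile the conductor-like model lowers the barrier by 2.4 kcal/mol and SMD lowers it by 1.9 kcal/mol. In toluene the conductor-like model lowers the barrier by 1.3 kcal/mol and SMD lowers it by 1.0 kcal/mol. In the conductor-like model the barrier comes out 1.1 kcal/mol lower in acetonitrile than in toluene. Charges are IAO charges. The labelled atoms are C9, C2, C7 and O5 of the ring as drawn, and at them O5-C9 breaks, O5-C7 and C2-C9 each rise to a double bond, and C7-C2 drops to a single bond. The labelled atoms bear 0.27 e more charge, whatever its sign, at the transition state than at the reactant end of the path. In every 100 steps computed alike whose labelled atoms bear over 0.10 e more charge, signs aside, at the transition state, acetonitrile in the conductor-like model lowers the barrier in 64, raises it in 16 and leaves it about the same in 20: this step belongs to the 64 with the lower barrier; in SMD acetonitrile lowers this step's barrier.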